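Take nothing on trust, and start with the drawing: `COC/[N:9]=[CH:8]/[CH:2]=[CH:5]\[CH3:4]>>COC[NH:9]/[CH:8]=[CH:2]\[CH:5]=[CH2:4]`. N9 carries a methoxymethyl group and is doubly bonded to C8. C8 bears one hydrogen and is joined to C2, and C2 is doubly bonded to C5. C5 carries the methyl carbon C4, and one of the methyl hydrogens is named H4. Between C4 and N9 stand C5, C2 and C8. As drawn, H4-N9 forms and H4-C4 breaks. Along the chain, C4-C5 rises to a double bond, C2-C8 rises to a double bond, C5-C2 drops to a single bond and C8-N9 drops to a single bond. The step drawn here, read from left to right, is a [1,5] sigmatropic shift of hydrogen from a methyl group, cis to the imine carbon and facing the lone pair of nitrogen, to the nitrogen of a 1-azadiene, giving a dienamine.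

From these structures one would expect H4 to bridge C4 and N9 in a cyclic array. The forecaster reasoned that the cyclic flow of electrons would need both partial bonds at once, and that no intermediate could intervene. It expected a single transition state on a path of one stage, and it expected the two bonds to change together. The forecaster argued that a step roughly balanced in energy should have a central transition state. The forecaster thought that passage through the bridging position would cost conjugation energy. Nitrogen as the receiving end should lower the barrier somewhat, and the loss of the carbon-nitrogen double bond should counter part of that.

For the energies that come next, unless something else is named, barriers are counted from the minimum at the reactant end of the path and given in electronic energy, in the gas phase, at B3LYP-D3(BJ)/def2-SVP. For the bonds, the bond orders are of Wiberg's kind, in the IAO basis.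

Where does the transition state lie? The transition state comes at 42% of the stretch of the path in which the bonds change. How does H4 stand between C4 and N9 at that point? The point at 42% of the stretch of the path in which the bonds change has an electronic energy at B3LYP-D3(BJ)/def2-SVP in the gas phase of 24.7 kcal/mol above the minimum at the reactant end of the path, with 1.34 Å for H4-N9 (bond order 0.43), 1.38 Å for H4-C4 (0.46). On the place of this saddle point, the blind forecast that the transition state would be central holds: early or late is judged here by the bond orders: on average the two forming and breaking bonds have come 50% of their way at the transition state (early under 40%, late over 60%), which makes it central; the place on the way, in per cent of the stretch, is a second measure.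

And the summit itself, how high is it? The calculation gives a 27.9 kcal/mol barrier at ωB97M-V/def2-TZVP//B3LYP-D3(BJ)/def2-SVP in the gas phase, in electronic energy, above the minimum at the reactant end of the path. On the path itself the figure is a 24.7 kcal/mol barrier at B3LYP-D3(BJ)/def2-SVP in the gas phase, in electronic energy, above the minimum at the reactant end of the path. The blind forecast of 34.0 kcal/mol for the barrier in electronic energy above the minimum at the reactant end of the path at B3LYP-D3(BJ)/def2-SVP in the gas phase came out 9.3 kcal/mol too high.

Is there a hidden intermediate anywhere on the way from C4 to N9? The blind forecast that the path would run in one stage holds: the path runs in one stage.

Which of H4-N9 and H4-C4 moves when? H4-N9 reaches half of its change at 43% of the stretch of the path in which the bonds change, and H4-C4 reaches half of its change at 41% of that stretch. The blind forecast that the two bonds would change together along the path is left without a verdict here.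

And where do H4-N9 and H4-C4 stand near the close of the stretch? The point at 98% of the stretch of the path in which the bonds change has an electronic energy at B3LYP-D3(BJ)/def2-SVP in the gas phase of 6.3 kcal/mol above the minimum at the reactant end of the path, with 1.02 Å for H4-N9 (bond order 0.84), 1.93 Å for H4-C4 (0.05). The point at 98% of that stretch is not the path's end: its energy stands 6.3 kcal/mol above the minimum at the product end of the path. Last comes a 0.0 kcal/mol reaction energy at B3LYP-D3(BJ)/def2-SVP in the gas phase, in electronic energy, between the minima at the two ends of the path.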